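`[BH3-:3][NH3+:9].COC(=O)C[N:1]=[C:6](C)C>>[BH2:3][NH2:9].COC(=O)C[NH:1][CH:6](C)C`

`[BH3-:3][NH3+:9].CCC[N:1]=[C:6](C)C>>[BH2:3][NH2:9].CCC[NH:1][CH:6](C)C`

The pair shown is made of two reactions of a single class: each time, from left to right as drawn, a transfer of two hydrogens from an amine borane to an imine.

Both reactions start from the same amine borane, in which B3 carries H3 and N9 carries H9, and both give the same boron-nitrogen molecule on the right-hand side, in which B3 and N9 each bear two hydrogens. The second molecule on the left-hand side is an imine with the double bond C6-N1, and C6 bears two methyl groups. In the (methoxycarbonyl)methyl member, N1 of this imine bears a methylene carbon that carries a methyl ester group; in the propyl member, N1 bears a straight chain of three carbons. The second molecule on the right-hand side is an amine in each reaction. The right-hand side has two bonds that the left-hand side lacks, H9-N1 and H3-C6. Two bonds are gone, H9-N9 and B3-H3, and C6-N1 drops to a single bond. The substituent on N1 is the one group changed from one member to the other. It stands directly on N1, an atom whose bonds change, on the left-hand side and on the right-hand side alike.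

One definition serves both members: right-hand side less left-hand side, taken between the separate, relaxed molecules of the two sides; structures are not part of the comparison: reactants and products are those optimised at B3LYP-D3(BJ)/def2-SVP for both levels; only the level changes; the reaction energies stay electronic and in the gas phase; lower means more negative or less positive, and a lower member is named only where the two differ by more than 1.0 kcal/mol.

At B3LYP/def2-SVP, -27.8 kcal/mol is computed as the reaction energy of the (methoxycarbonyl)methyl member, -25.6 kcal/mol as that of the propyl member; the (methoxycarbonyl)methyl member's reaction energy is the lower of the two, by 2.2 kcal/mol.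

The (methoxycarbonyl)methyl member has a reaction energy of -27.9 kcal/mol at B3LYP-D3(BJ)/def2-SVP, the propyl member one of -26.0 kcal/mol: a difference of 1.9 kcal/mol, and the (methoxycarbonyl)methyl member lies lower.

Run the propyl member's reaction forwards and the (methoxycarbonyl)methyl member's backwards, on paper: the energy of that exchange is the propyl member's reaction energy less the (methoxycarbonyl)methyl member's.

The step from B3LYP/def2-SVP to B3LYP-D3(BJ)/def2-SVP changes the reaction energy of the (methoxycarbonyl)methyl member by -0.1 kcal/mol and that of the propyl member by -0.4 kcal/mol; the difference reads +2.2 kcal/mol at B3LYP/def2-SVP and +1.9 kcal/mol at B3LYP-D3(BJ)/def2-SVP and so changes by 0.3 kcal/mol.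

For this class the count runs over 152 pairs, which draw on 126 reactions: one reaction energy shifts by 0.3 kcal/mol and a pair's difference by 0.2 kcal/mol (median sizes); in eight pairs out of ten the difference changes by 0.7 kcal/mol at most; 98 pairs can be ranked at B3LYP/def2-SVP, and at B3LYP-D3(BJ)/def2-SVP the ranking is unchanged in 90, reversed in none and lost, as too close, in 8; this pair was itself counted for the class.

In the case of one more pair from this class, estimate the difference at B3LYP-D3(BJ)/def2-SVP by the one at B3LYP/def2-SVP; eight times out of ten the two lie within 0.7 kcal/mol; of the 98 ranked pairs the ranking survives in 90; a difference changes by 0.2 kcal/mol in the median, a reaction energy on its own shifts by 0.3 kcal/mol: more, though not twice as much; the 0.7 kcal/mol reflects how the differences scatter, not how accurate either level is.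

This pair's own difference changes by 0.3 kcal/mol between the two settings, within the rule's 0.7 kcal/mol; and the (methoxycarbonyl)methyl member keeps the lower reaction energy from B3LYP/def2-SVP to B3LYP-D3(BJ)/def2-SVP.

How often such an estimate holds was counted on some computed cases of the class; for further cases it may hold less often.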